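In `COc1ccccc1[C@:8]1(C)[CH2:2][N:5](C)[C:9]1=O>>COc1ccccc1[C:8](C)=[CH2:2].C[N:5]=[C:9]=O` two bonds have to break, C8-C9 and C2-N5, and C8-C2 and N5-C9 each rise to a double bond. The step drawn here, read from left to right, is a [2+2] cycloreversion of a beta-lactam to an alkene and an isocyanate. The reactant `COc1ccccc1[C@:8]1(C)[CH2:2][N:5](C)[C:9]1=O` is a four-membered ring of C8, C2, N5 and C9. C9 is the carbonyl carbon: it carries a double bond to oxygen and single bonds to N5 and C8. N5 is the amide nitrogen of the ring, and it bears a methyl group beside its ring bonds to C2 and C9. C2 is a ring methylene with two hydrogens, bonded to C8 and N5. C8 is a quaternary stereocentre, with one configuration drawn: it carries a methyl group and an ortho-methoxyphenyl group beside its ring bonds to C2 and C9. The methoxy group stands on the benzene ring carbon next to the one bonded to C8. What is new in `[CH2:2]=[C:8](C)c1ccccc1OC` is the terminal alkene: C2 is a methylene end, and C8 bears the methyl group and the ortho-methoxyphenyl group with no stereocentre left. What is new in `C[N:5]=[C:9]=O` is the cumulated chain: N5 bears its methyl group, and C9 now has double bonds to N5 and to its oxygen. Both barriers are electronic energies in the gas phase, counted from the reactant at its lowest located minimum, on geometries from B3LYP-D3(BJ)/def2-SVP. -5.1 kcal/mol: by so much this step's barrier moves from B3LYP-D3(BJ)/def2-SVP, 59.8 kcal/mol, to B3LYP-D3(BJ)/def2-TZVP, 54.7 kcal/mol. The moves of 46 steps computed alike in its class have the median -4.9 kcal/mol; eight of ten moves range from -5.3 kcal/mol to -4.2 kcal/mol: this step lies inside that span. What carries over to a next step computed alike is the barrier at B3LYP-D3(BJ)/def2-SVP plus the class's median, with an allowance of 0.7 kcal/mol, as an estimate of the barrier at B3LYP-D3(BJ)/def2-TZVP: no fewer than eight of ten counted steps lay within the allowance. Left as they are, this step's two barriers are 5.1 kcal/mol apart; adding the median gives 54.9 kcal/mol and leaves 0.2 kcal/mol: within the allowance. The 46 steps counted do not include this step.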